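`FC(F)[CH2:1][OH:3].COC(OC)[C:6](C(F)(F)F)=[O:8]`

Start with what sits on the reacting atoms. C1 carries a difluoromethyl group, the hydroxyl oxygen O3 with its hydrogen H3, and the hydrogen H1. C6 is a carbonyl carbon, double-bonded to O8, and it bears a trifluoromethyl group and a dimethoxymethyl group. The step as drawn is `FC(F)[CH2:1][OH:3].COC(OC)[C:6](C(F)(F)F)=[O:8]>>FC(F)[CH:1]=[O:3].COC(OC)[C@H:6](C(F)(F)F)[OH:8]`.

As drawn, from left to right, this step is an uncatalysed transfer of two hydrogens from an alcohol to a carbonyl group.

Reading the two sides, H1-C1 and O3-H3 break, while H1-C6 and H3-O8 form. C1-O3 rises to a double bond and C6-O8 drops to a single bond.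

The forecaster reasoned that a step with no metal or acid to help should be slow. The forecaster expected the trifluoromethyl and dimethoxymethyl groups on C6 to make the carbonyl very electrophilic. That should lower the barrier compared with an ordinary ketone. The forecaster thought the difluoromethyl group beside C1 would make the loss of H1 harder. The forecaster argued that the ketone turning into its carbinol would gain more than the alcohol would lose in turning into its aldehyde. The forecaster concluded that the reaction would run modestly downhill.

So how high is the climb? To fix the terms, here the level is ωB97M-V/def2-TZVP//B3LYP-D3(BJ)/def2-SVP in the gas phase, energies are told in electronic energy and a barrier is measured from the separated molecules, save where something else is named. The calculation gives a 26.0 kcal/mol barrier at ωB97M-V/def2-TZVP//B3LYP-D3(BJ)/def2-SVP in the gas phase, in electronic energy, above the separated molecules. The blind forecast of 33.0 kcal/mol for the barrier in electronic energy above the separated molecules at ωB97M-V/def2-TZVP//B3LYP-D3(BJ)/def2-SVP in the gas phase proved 7.0 kcal/mol too high.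

That figure is only one way of quoting the same saddle point. Next comes a 22.8 kcal/mol barrier at ωB97M-V/def2-TZVP//B3LYP-D3(BJ)/def2-SVP in the gas phase, in electronic energy with zero-point energy, above the separated molecules. Enthalpy gives a 22.2 kcal/mol barrier at ωB97M-V/def2-TZVP//B3LYP-D3(BJ)/def2-SVP in the gas phase, in enthalpy, above the separated molecules.

The quantity that enters a rate is the cost of reaching the saddle point from the starting molecules at a given temperature.

Its plain form is a 36.4 kcal/mol barrier at ωB97M-V/def2-TZVP//B3LYP-D3(BJ)/def2-SVP in the gas phase, in free energy (harmonic, 1 atm), above the separated molecules. A change of standard state brings a 34.5 kcal/mol barrier at ωB97M-V/def2-TZVP//B3LYP-D3(BJ)/def2-SVP in the gas phase, in free energy (harmonic, 1 M), above the separated molecules. Treating the low modes differently brings a 37.0 kcal/mol barrier at ωB97M-V/def2-TZVP//B3LYP-D3(BJ)/def2-SVP in the gas phase, in free energy (low modes after Grimme, 1 atm), above the separated molecules. The last entry of this series is a 35.1 kcal/mol barrier at ωB97M-V/def2-TZVP//B3LYP-D3(BJ)/def2-SVP in the gas phase, in free energy (low modes after Grimme, 1 M), above the separated molecules.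

Now the structures stay put and the method changes. Keeping the structures of the saddle point and of the minima on both sides as B3LYP-D3(BJ)/def2-SVP gave them, the barrier in electronic energy above the separated molecules in the gas phase is 14.9 kcal/mol at B3LYP-D3(BJ)/def2-SVP, 25.2 kcal/mol at M06-2X/def2-TZVP, 20.0 kcal/mol at PBE0-D3(BJ)/def2-TZVP and 26.0 kcal/mol at ωB97M-V/def2-TZVP. Taken in turn, going from B3LYP-D3(BJ)/def2-SVP to M06-2X/def2-TZVP//B3LYP-D3(BJ)/def2-SVP, in electronic energy in the gas phase, raises the barrier, counted from the separated molecules, by 10.3 kcal/mol. Likewise, going from B3LYP-D3(BJ)/def2-SVP to PBE0-D3(BJ)/def2-TZVP//B3LYP-D3(BJ)/def2-SVP, in electronic energy in the gas phase, raises the barrier, counted from the separated molecules, by 5.1 kcal/mol.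

Continuum solvent comes last. The barrier, counted from the separated molecules, rises by 2.4 kcal/mol on the way from the gas phase into a conductor-like polarizable continuum model of toluene, at B3LYP-D3(BJ)/def2-SVP, in electronic energy. With the second model of that solvent, the barrier, counted from the separated molecules, rises by 2.0 kcal/mol on the way from the gas phase into the SMD (solvation model based on density) continuum model of toluene, at B3LYP-D3(BJ)/def2-SVP, in electronic energy. Turning to the other solvent, the barrier, counted from the separated molecules, rises by 4.2 kcal/mol on the way from the gas phase into a conductor-like polarizable continuum model of acetonitrile, at B3LYP-D3(BJ)/def2-SVP, in electronic energy. Its second model completes the set: the barrier, counted from the separated molecules, rises by 3.4 kcal/mol on the way from the gas phase into the SMD (solvation model based on density) continuum model of acetonitrile, at B3LYP-D3(BJ)/def2-SVP, in electronic energy.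

Where does the step lead? The path ends on a reaction energy of -2.6 kcal/mol at ωB97M-V/def2-TZVP//B3LYP-D3(BJ)/def2-SVP in the gas phase, in electronic energy, between the minima at the two ends of the path. The same two minima also give a reaction energy of -3.9 kcal/mol at B3LYP-D3(BJ)/def2-SVP in the gas phase, in electronic energy, between the minima at the two ends of the path. The calculation also has a reaction energy of -1.6 kcal/mol at ωB97M-V/def2-TZVP//B3LYP-D3(BJ)/def2-SVP in the gas phase, in electronic energy, between the separate, relaxed molecules of the two sides. The blind forecast of -8.0 kcal/mol for the reaction energy in electronic energy between the separate, relaxed molecules of the two sides at ωB97M-V/def2-TZVP//B3LYP-D3(BJ)/def2-SVP in the gas phase proved 6.4 kcal/mol too low.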